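`c1ccc(O/[CH:2]=[CH:5]/[O:3][CH2:9][C:4]#[CH:1])cc1`

What happens to the atoms in this rearrangement, and what does its barrier come to?

The bonds change in a ring of six reacting atoms at the saddle point: C2, C5, O3, C9, C4 and C1. The reaction as drawn is `c1ccc(O/[CH:2]=[CH:5]/[O:3][CH2:9][C:4]#[CH:1])cc1>>c1ccc(O[C@@H:2]([CH:1]=[C:4]=[CH2:9])[CH:5]=[O:3])cc1`. The step drawn here, read from left to right, is a propargyl Claisen-type [3,3]-sigmatropic rearrangement to an allene.

Start with the reactant. Its backbone is an alkene, with C2 joined to C5 by a double bond and each of these carbons bearing one hydrogen. C2 carries a phenoxy group, an oxygen bonded to an unsubstituted benzene ring. C5 carries O3, and the two oxygens stand trans across the double bond. O3 is an ether oxygen, and its other bond goes to C9, a methylene carbon. C9 is bonded to C4, the inner carbon of a terminal alkyne, and C4 holds a triple bond to C1, which bears one hydrogen. Read along the chain, C2 and C1 are the two ends, with C5, O3, C9 and C4 between them, and the reactant has no bond joining those ends.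

Now the changes. The new bond C2-C1 forms between the two ends of that chain. O3-C9 breaks, which separates O3 from the methylene carbon. C5-O3 rises to a double bond, and C2-C5 drops to a single bond. C9-C4 rises to a double bond, and the C4-C1 triple bond becomes a double bond.

The product holds an aldehyde at C5, with O3 as its carbonyl oxygen, and an allene running through C1, C4 and C9, with C9 as its methylene end. C2 now bears its hydrogen, the phenoxy group, the aldehyde carbon C5 and the allene carbon C1, and it is a stereocentre, drawn with one configuration.

Both barriers count from the reactant at its lowest located minimum, at B3LYP-D3(BJ)/def2-SVP, with geometries and harmonic frequencies of that level, as an ideal gas at 298.15 K and 1 atm; in this class one molecule passes through the saddle point. The Gibbs free energy of activation is the electronic barrier plus the changes in zero-point energy and thermal enthalpy, plus the entropy term, which is minus the temperature times the change in entropy. This reaction's barrier: 24.0 kcal/mol in electronic energy, 23.1 kcal/mol in free energy; the correction is -0.9 kcal/mol. In the 177 reactions counted for this class the median correction is -0.6 kcal/mol, four in five from -1.4 kcal/mol to +0.5 kcal/mol; here it lies inside that range. What to try on a further reaction of the class: take off 0.6 kcal/mol, allow a margin of 1.1 kcal/mol; at least four cases in five stayed inside that. What the median correction gives here, 23.4 kcal/mol, misses the computed 23.1 kcal/mol by 0.3 kcal/mol: inside the margin.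

How often such an estimate holds was counted on some computed cases of the class; for further cases it may hold less often.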